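How different is the barrier of this step in two kinds of calculation, and what allowance does a next step of its kind need?

Look at the groups in the drawing: `COC[C:8](=[O:9])[CH2:1][Si:7](C)(C)C>>COC[C:8]([O:9][Si:7](C)(C)C)=[CH2:1]`. As drawn, from left to right, this step is a 1,3-shift of a silyl group from carbon to oxygen.

The reactant is a ketone. Its carbonyl carbon, C8, carries O9 by a double bond and has two carbon neighbours. One of them is the methylene carbon of a methoxymethyl group, whose own oxygen bears a methyl group and carries no label. The other neighbour is C1, a methylene carbon joined to C8 by a single bond. Besides its two hydrogens and C8, C1 holds Si7, and Si7 carries three methyl groups, so silicon has four carbon neighbours in the reactant. O9 has C8 as its sole neighbour.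

Read along the reacting atoms, the chain runs Si7, C1, C8, O9: the trimethylsilyl group stands at one end of this four-atom chain, and O9 stands at the other. Reactant and product are isomers, and both are open chains with no ring. Neither side has a formal charge on any atom. The methoxymethyl group on C8 appears unchanged on both sides of the arrow.

Four bonds among the reacting atoms change. Si7-O9 is the new bond, and Si7-C1 breaks. C1-C8 rises to a double bond, and C8-O9 drops to a single bond. In the product, C1 is a terminal methylene carbon, O9 bears C8 and Si7, and Si7 bears O9 and its three methyl groups.

On geometries from B3LYP-D3(BJ)/def2-SVP throughout: electronic energies in the gas phase, with barriers from the reactant at its lowest located minimum. This step's barrier is 35.8 kcal/mol at B3LYP-D3(BJ)/def2-SVP and 34.1 kcal/mol at B3LYP-D3(BJ)/def2-TZVP: it moves by -1.7 kcal/mol. Among the 118 steps of its class computed alike the median move is -1.6 kcal/mol; between -2.1 kcal/mol and -1.2 kcal/mol lie eight of ten: this step lies inside that span. A next step of this class computed alike: its barrier at B3LYP-D3(BJ)/def2-SVP plus the class's median, give or take 0.5 kcal/mol, is what to expect at B3LYP-D3(BJ)/def2-TZVP: it held in eight of ten or more of these steps. For this step the sum is 34.2 kcal/mol and the barrier at B3LYP-D3(BJ)/def2-TZVP 34.1 kcal/mol: 0.1 kcal/mol apart, within the allowance; with nothing added the two barriers lie 1.7 kcal/mol apart; this step is itself among the 118 steps counted.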